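Which bonds form and which break in `C[c:7]1[cH:1]c(O)n[nH:5]1>>C[C@H:7]1[C+:1]=C(O)[N-][NH:5]1`? I read a scheme like this the way I read any other: find the atom that moves, then see what the skeleton around it does. In the first reaction one hydrogen changes its carbon. C1-H1 breaks and C7-H1 forms. That is one bond cut and one bond made.

The starting material `C[c:7]1[cH:1]c(O)n[nH:5]1` is a five-membered ring of three carbons and two neighbouring nitrogens. C7 carries a methyl group and is bonded to N5, the nitrogen that bears a hydrogen. C1 is the ring carbon next to C7 and holds H1. The remaining ring carbon, on the other side of C1, carries a hydroxyl group and is bonded to the other nitrogen. In the product `C[C@H:7]1[C+:1]=C(O)[N-][NH:5]1` the ring still has five members. C7 now holds four single bonds, to the methyl group, to the former H1, to C1 and to N5, and it is drawn as a stereocentre. C7-C1 drops to a single bond. C1 has given up its hydrogen, is drawn with a positive charge and has a double bond to the hydroxyl-bearing carbon. The nitrogen beside that carbon is drawn with a negative charge. A ring drawn free of formal charges ends as a ring with one plus and one minus, and the hydroxyl-bearing carbon stands between the two charged atoms. At the transition state three of the four named atoms form a ring, and a bond that changes lies outside it.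

What moves in `[H]/N=[CH:10]/[C:9](=C)[C:4](C)=[C:11](C)C>>[H]/N=[CH:10]/[C:11](C)(C)[C:4](C)=[C:9]=C`? Here a carbon group changes its place. C9-C10 breaks and C11-C10 forms. The starting material `[H]/N=[CH:10]/[C:9](=C)[C:4](C)=[C:11](C)C` is an open chain. C10 is the carbon of an imine group whose nitrogen bears a hydrogen, and it hangs on C9. C9 also has a double bond to a terminal methylene end and a single bond to C4. C4 carries a methyl group and has a double bond to C11, which carries two methyl groups. In the product `[H]/N=[CH:10]/[C:11](C)(C)[C:4](C)=[C:9]=C` the imine carbon C10 sits on C11. C11 now holds four single bonds to carbon: two methyl groups, C10 and C4. C4-C11 drops to a single bond. C4-C9 rises to a double bond. C9 keeps its double bond to the methylene end, and with that it has two double bonds in a row, an allene that was absent at the start. The imine group itself is drawn the same on both sides. At the transition state the reacting atoms form a ring of four atoms.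

Set side by side, the drawings share an outline. In each, one bond is cut and one is made, and a group leaves one carbon and lands on another carbon of the same molecule. The differences are several. The first reaction happens on a ring, the second on an open chain. In the first reaction the group lands on the neighbouring carbon; in the second the carbon it leaves and the carbon it lands on have one atom between them. The first reaction's product is drawn with a pair of formal charges, the second's with none. The first molecule has an oxygen and two nitrogens, the second a single nitrogen. On the point of hydrogen, one or more of the bonds that form or break in the first reaction end at a hydrogen atom, in the second reaction none does; both start from one molecule and end as one.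

How high is each barrier, and how does it read in each kind of energy?

All barriers here stand at ωB97M-V/def2-TZVP on geometries from B3LYP-D3(BJ)/def2-SVP in the gas phase; each barrier is counted from the minimum at the reactant end of the path. The frequencies at B3LYP-D3(BJ)/def2-SVP give the zero-point and thermal terms; the temperature is 298.15 K. From electronic energy to free energy, the first reaction's barrier in kcal/mol reads 81.1, 78.3 (zero-point energy added), 78.1 (enthalpy), 78.9 (free energy, harmonic, 1 atm), 78.6 (free energy, low modes after Grimme, 1 M). From electronic energy to free energy, the second reaction's barrier in kcal/mol reads 84.7, 81.6 (zero-point energy added), 81.3 (enthalpy), 83.0 (free energy, harmonic, 1 atm), 82.4 (free energy, low modes after Grimme, 1 M).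

What does the zero-point energy do to each? In the calculation, adding zero-point energy moves the first reaction's barrier by -2.8 kcal/mol and the second's by -3.1 kcal/mol: about the same step in both. And what happens between enthalpy and free energy? From enthalpy to free energy (harmonic, 1 atm) the first reaction's barrier shifts by +0.8 kcal/mol and the second's by +1.7 kcal/mol: the two steps are about the same. Where do these zero-point steps sit among other computed reactions of the same sort? For the hydrogen shift, among the 2,900 computed reactions from one molecule with a hydrogen among the atoms whose bonds form or break the zero-point step has a median of -3.7 kcal/mol and its first and last tenth at -5.5 kcal/mol and -2.6 kcal/mol: the first reaction's, -2.8 kcal/mol, lies between these two tenths. For the shift of the imine group, -3.1 kcal/mol is the second reaction's zero-point step; the 4,051 computed reactions from one molecule with no hydrogen among the atoms whose bonds form or break have a median of -1.8 kcal/mol, with the first tenth at -3.3 kcal/mol and the last at -0.8 kcal/mol: it lies between the two tenths. A move of the standard state from 1 atm to 1 M changes neither free-energy barrier: one species goes in and one saddle point comes out in each reaction. Now the two reactions against each other: counted as the first reaction's barrier less the second's, the gap is -3.6 kcal/mol in electronic energy and -3.8 kcal/mol in free energy (low modes after Grimme, 1 M): it has moved by less than 1.0 kcal/mol. As a last check against other pairs, in 81 of 100 pairs of this kind the zero-point step is the lower where a hydrogen is among the atoms whose bonds form or break; in this pair the two steps are about the same.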